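At the reactant end of the path, before any bond has started to change, there are two separate molecules. One is `CC[C:1]#[N+:4][N-:6]C`, the other `C/[CH:9]=[CH:2]\CC#N`. In the one, C1 carries an ethyl group and is triply bonded to N4, which bears the positive formal charge; N6, next to N4, bears the negative formal charge and a methyl group. In the other, a double bond joins C9, which carries a methyl group, to C2, which carries a cyanomethyl group, and the drawing has these two groups on the same side of the double bond.

The whole step as drawn is `CC[C:1]#[N+:4][N-:6]C.C/[CH:9]=[CH:2]\CC#N>>CC[C:1]1=[N:4][N:6](C)[C@H:2](CC#N)[C@@H:9]1C`.

As drawn, from left to right, this step is a 1,3-dipolar cycloaddition of a nitrile imine to an alkene.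

Two bonds form, C1-C9 and N6-C2. N4 lies between C1 and N6, so the chain of C1, N4 and N6 supplies three atoms of a five-membered ring, and C9 and C2 supply the other two. C9-C2 drops to a single bond, and C1-N4 is drawn as a double bond in the ring. The ethyl group stays on C1, the methyl groups stay on N6 and C9, and the cyanomethyl group stays on C2, with its cyano group drawn alike on both sides.

Numbers come in from here on. Unless something else is named, barriers are counted from the complex of the two partners and given in electronic energy, in the gas phase, at B3LYP-D3(BJ)/def2-SVP, and by bond order is meant the Wiberg bond order in the IAO basis. How far apart are C1 and C9, and N6 and C2, at a point on the climb? 25% into the stretch of the path in which the bonds change, the electronic energy at B3LYP-D3(BJ)/def2-SVP in the gas phase stands at 6.7 kcal/mol above the complex of the two partners; C1-C9 is 2.51 Å long (bond order 0.13), N6-C2 is 2.52 Å long (0.12).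

Now C1, C9, N6 and C2 at the top of the climb. Where on the path does the transition state lie? The transition state is reached at 37% of the stretch of the path in which the bonds change.

How high is that transition state? The calculation gives a barrier of 7.6 kcal/mol at B3LYP-D3(BJ)/def2-SVP in the gas phase, in electronic energy, above the complex of the two partners. Beside it stands a barrier of 9.5 kcal/mol at ωB97M-V/def2-TZVP//B3LYP-D3(BJ)/def2-SVP in the gas phase, in electronic energy, above the complex of the two partners.

How far have the two forming bonds come on their way at the transition state? Early or late is judged here by the bond orders: on average the two forming bonds have come 23% of their way at the transition state (early under 40%, late over 60%), which makes it early; the place on the way, in per cent of the stretch, is a second measure. The path has a single stage.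

How long are C1-C9 and N6-C2 on the product side of the transition state? 76% into the stretch of the path in which the bonds change, the electronic energy at B3LYP-D3(BJ)/def2-SVP in the gas phase stands at 16.9 kcal/mol below the complex of the two partners; C1-C9 is 1.81 Å long (bond order 0.82), N6-C2 is 1.95 Å long (0.71).

The path goes on beyond the point at 76% of that stretch: the energy there is still 42.9 kcal/mol above the minimum at the product end of the path. The step carries a -59.8 kcal/mol reaction energy at B3LYP-D3(BJ)/def2-SVP in the gas phase, in electronic energy, between the minima at the two ends of the path.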